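`C[C:7]([CH:2]=[CH2:4])=[CH2:6].C/[N:9]=[CH:8]/C1OCCO1`

Ring of six reacting atoms: C4, C2, C7 and C6 of the diene `C=CC(=C)C`, then N9 and C8 of the imine. For the 1,3-dioxolan-2-yl member the step as drawn is `C[C:7]([CH:2]=[CH2:4])=[CH2:6].C/[N:9]=[CH:8]/C1OCCO1>>C[C:7]1=[CH:2][CH2:4][C@H:8](C2OCCO2)[N:9](C)[CH2:6]1`. The cyclopropyl member takes the same diene, with `C/[N:9]=[CH:8]/C1CC1` as the imine. Two bonds form, C4-C8 and C6-N9. C8-N9 drops to a single bond, C4-C2 and C7-C6 each drop to a single bond, and C2-C7 rises to a double bond.

The one thing changed is the group on C8: a 1,3-dioxolan-2-yl ring in one member, a cyclopropyl ring in the other. C8 gains a bond in this step, so the group sits directly on a reacting atom, with N9 next to it. Everything else is identical, the methyl on N9 included.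

Open questions for later me: how high is the barrier with each group? How far has each new bond come at the transition state? Which reacting atoms carry a different charge?

Convention for these notes: unless something else is named, an energy here is an electronic energy at ωB97M-V/def2-TZVP on geometries from B3LYP-D3(BJ)/def2-SVP in the gas phase and a barrier is counted from the separated molecules. In the calculation, going from the 1,3-dioxolan-2-yl member to the cyclopropyl member raises the barrier in electronic energy above the separated molecules at ωB97M-V/def2-TZVP//B3LYP-D3(BJ)/def2-SVP in the gas phase by 4.4 kcal/mol, from 22.8 kcal/mol to 27.2 kcal/mol.

Now the two transition states, side by side. For the notation, charges are IAO charges and bond orders are Wiberg bond orders in the IAO basis, at B3LYP-D3(BJ)/def2-SVP. How far have the forming bonds come on average? The mean share of their change in bond order that the two forming bonds have made at the transition state of the 1,3-dioxolan-2-yl member, 38%, and that at the transition state of the cyclopropyl member, 39%, are about the same. On position along the path, the transition state is early in both members.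

Next, the bond made by the carbon that carries the group, C4-C8. What charge sits at its two ends? The charge on C8 at the transition state of the 1,3-dioxolan-2-yl member, -0.04 e, is more negative than that at the transition state of the cyclopropyl member, 0.00 e, and the charge on C4 at the transition state of the cyclopropyl member, -0.34 e, is more negative than that at the transition state of the 1,3-dioxolan-2-yl member, -0.30 e.

How evenly do the two new bonds change? The synchronicity at the transition state of the cyclopropyl member, 0.65, is smaller than that at the transition state of the 1,3-dioxolan-2-yl member, 0.93. Which of the two has gone further in the cyclopropyl member? At the transition state of the cyclopropyl member, C6-N9 is further along than C4-C8.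

For the whole step, the reaction energy in electronic energy between the separate, relaxed molecules of the two sides at ωB97M-V/def2-TZVP//B3LYP-D3(BJ)/def2-SVP in the gas phase for the 1,3-dioxolan-2-yl member, -35.1 kcal/mol, is lower than that for the cyclopropyl member, -33.0 kcal/mol. Worth keeping in these notes as well: the barrier in electronic energy above the separated molecules at B3LYP-D3(BJ)/def2-SVP in the gas phase for the 1,3-dioxolan-2-yl member, 14.5 kcal/mol, is lower than that for the cyclopropyl member, 20.8 kcal/mol.

Back to C6-N9 and the charges at its ends. The charge on C6 at the transition state of the cyclopropyl member, -0.16 e, is more positive than that at the transition state of the 1,3-dioxolan-2-yl member, -0.19 e, and the charge on N9 at the transition state of the cyclopropyl member, -0.20 e, is more positive than that at the transition state of the 1,3-dioxolan-2-yl member, -0.26 e.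

Does the barrier go along with the charge on N9 at the transition state?

In this pair the lower barrier in electronic energy above the separated molecules at ωB97M-V/def2-TZVP//B3LYP-D3(BJ)/def2-SVP in the gas phase goes with the more negative charge on N9 at the transition state.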